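The 3-cyanophenyl member: `C[B:8](C)[C@H:5]1[CH:3]=[CH:6][CH:4]=[C:9]1c1cccc(C#N)c1>>C[B:8](C)[C@@H:3]1[CH:5]=[C:9](c2cccc(C#N)c2)[CH:4]=[CH:6]1`. The bromo member: `C[B:8](C)[C@H:5]1[CH:3]=[CH:6][CH:4]=[C:9]1Br>>C[B:8](C)[C@@H:3]1[CH:5]=[C:9](Br)[CH:4]=[CH:6]1`.

Taken from left to right as drawn, the one reaction is a [1,5]-sigmatropic shift of a boryl group around a cyclopentadiene ring and so is the other.

Single change between the two: the group on C9, a 3-cyanophenyl ring in the 3-cyanophenyl member and a bromine atom in the bromo member. The rest of the drawing reads the same for both members. Left-hand side: a cyclopentadiene with the dimethylboryl group on C5, the ring carbon that carries boron and a hydrogen. Right-hand side: its isomer with the dimethylboryl group on C3, which now carries boron and a hydrogen, while C5 carries a hydrogen alone. New on the right is the B8-C3 bond; gone is the B8-C5 bond. In the ring, C5-C9 rises to a double bond and C6-C4 rises to a double bond. C3-C6 drops to a single bond and C4-C9 drops to a single bond. Now the group. It sits on C9 on each side, and C9 is itself an end of two of those ring bonds, C5-C9 and C4-C9. On the left, C9 is bonded directly to C5, so the group sits next to one end of the B8-C5 bond. On the right, C9 has no bond to C3, and C5 lies between them: the group sits one ring atom further off from the B8-C3 bond.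

What is compared throughout is the electronic reaction energy at B3LYP-D3(BJ)/def2-SVP; lower means more negative or less positive, and a lower member is named only where the two differ by more than 1.0 kcal/mol; the structures of reactants and products were optimised once, in the gas phase, and both media use them; for both members the reaction energy is taken between the reactant and the product, each at its lowest located minimum, right-hand side less left-hand side. In the gas phase, 2.6 kcal/mol is computed as the reaction energy of the 3-cyanophenyl member, 1.3 kcal/mol as that of the bromo member: a difference of 1.3 kcal/mol, and the bromo member lies lower. Taken in a conductor-like polarizable continuum model of acetonitrile, the reaction energy is 2.7 kcal/mol in the 3-cyanophenyl member's case and 1.1 kcal/mol in the bromo member's: the bromo member is lower in reaction energy by 1.6 kcal/mol. Subtracting the 3-cyanophenyl member's reaction energy from the bromo member's gives the energy of a formal exchange: the bromo member's reaction forwards, the 3-cyanophenyl member's backwards. The 3-cyanophenyl member's reaction energy shifts by +0.1 kcal/mol between the gas phase and the conductor-like model of acetonitrile; the bromo member's shifts by -0.2 kcal/mol; the difference reads -1.3 kcal/mol in the gas phase and -1.6 kcal/mol in the conductor-like model of acetonitrile and so changes by 0.3 kcal/mol. For this class the count runs over 65 pairs, which draw on 50 reactions: by size, reaction energies shift by 0.2 kcal/mol in the median and differences change by 0.3 kcal/mol; eight in ten differences change by no more than 0.9 kcal/mol; for the 47 pairs that can be ranked in the gas phase, the ranking in the conductor-like model of acetonitrile is the same in 46, reversed in none and too close to call in 1; this pair was itself counted. If a further pair from the class is to be judged, carry the difference in the gas phase over unchanged; eight times out of ten the difference in the conductor-like model of acetonitrile lies within 0.9 kcal/mol of that; the ranking is kept in 46 of 47 ranked pairs; in this class one reaction energy alone shifts no more than a difference changes: 0.2 kcal/mol against 0.3 kcal/mol in the median; the 0.9 kcal/mol reflects how the differences scatter, not how accurate the continuum model is. Held against that rule, this pair's difference changes by 0.3 kcal/mol, within the rule's 0.9 kcal/mol; the ranking is the same both times: the bromo member lies lower in the gas phase and in the conductor-like model of acetonitrile.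

How often such an estimate holds was counted on some computed cases of the class; for further cases it may hold less often.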